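`CC/[CH:2]=[N+:1](/C)[CH2-:3].CO[C:9](C)=[CH2:6]`

The structures as drawn place an ethyl group on C2 and a methyl group on N1 of `CC/[CH:2]=[N+:1](/C)[CH2-:3]`, and a methyl group and a methoxy group on C9 of `CO[C:9](C)=[CH2:6]`. The reaction as drawn is `CC/[CH:2]=[N+:1](/C)[CH2-:3].CO[C:9](C)=[CH2:6]>>CC[C@H:2]1[N:1](C)[CH2:3][C@:9](C)(OC)[CH2:6]1`. As drawn, from left to right, this step is a 1,3-dipolar cycloaddition of an azomethine ylide to an alkene. In the ylide, C2 carries one hydrogen beside its ethyl group and is double-bonded to N1, which bears the formal positive charge. C3 is a methylene carbon with the formal negative charge, singly bonded to N1. The alkene joins its methylene end C6 by a double bond to C9, which carries no hydrogen. Two bonds form: C2-C6 links the ethyl-bearing carbon of the ylide to the methylene end of the alkene, and C3-C9 links the methylene carbon of the ylide to the carbon with the methoxy group. C2-N1 drops to a single bond, and C6-C9 drops to a single bond. The new ring in the product has five atoms and no formal charge, and C2 and C9 are its stereocentres as drawn. The transition state is exo, with the methyl group on the alkene as the reference group, and the reacting atoms there form a ring of five atoms. In this class two molecules meet at the saddle point; its barriers here are measured from the separated molecules, at B3LYP-D3(BJ)/def2-SVP, gas phase, on that level's own geometries and harmonic frequencies. The energy that vibrations keep at absolute zero, the zero-point energy, differs between starting point and saddle point: that difference is added to the electronic barrier. A correction of +1.7 kcal/mol leads from this step's barrier of 5.4 kcal/mol in electronic energy to 7.1 kcal/mol with zero-point energy. Among 170 steps of this class the correction runs from +1.1 kcal/mol to +1.9 kcal/mol in four cases of five, with +1.5 kcal/mol as its median; the step told here lies inside that range. With only the electronic barrier of a further step in hand: add 1.5 kcal/mol, keep 0.4 kcal/mol as margin; at least four of five counted steps lay inside. Here: 6.9 kcal/mol by the sum, 7.1 kcal/mol by the calculation: 0.2 kcal/mol apart, inside the margin.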